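In the step `C1[C@H:7]([CH3:2])[C@@H:4]1[CH:6]=[O:5]>>C([CH:7]=[CH2:2])/[CH:4]=[CH:6]/[OH:5]`, a cyclopropane carries a formyl group on C4 and a methyl group on the adjacent ring carbon C7. A hydrogen-oxygen bond forms, a carbon-carbon bond breaks, a carbon-hydrogen bond breaks, two carbon-carbon single bonds become double bonds and a carbon-oxygen double bond becomes a single bond: this step and the other members of its class, steps that start from one molecule, taken from two public data sets and computed anew, share this pattern of bonds. The sorting looks at the changing bonds and at which of them share an atom, at nothing beyond in the molecule; the members hold up to 10 non-hydrogen atoms. The third ring atom is an unlabelled methylene, bonded to both C4 and C7. The formyl group consists of C6, which bears one hydrogen, and its oxygen O5; the methyl group consists of C2 with three hydrogens, among them H2. Read along the chain, the reacting atoms run from O5 through C6, C4 and C7 to C2 and on to H2. The C2-H2 bond breaks and the O5-H2 bond forms. The ring bond C7-C4 breaks and the cyclopropane opens. C2-C7 rises to a double bond, C4-C6 rises to a double bond, and C6-O5 drops to a single bond. At the saddle point the reacting atoms form a ring of six atoms. The product, `C=CC/C=C/O`, is an open-chain enol: it has a hydroxyl group on one double bond and a terminal vinyl group as the other, and the former ring methylene joins the two. Gas phase, electronic energies, barriers from the minimum at the reactant end of the path; the geometries come from B3LYP-D3(BJ)/def2-SVP. 62.7 kcal/mol at M06-2X/def2-TZVP, 62.8 kcal/mol at ωB97M-V/def2-TZVP: this step's barrier moves by +0.1 kcal/mol between the two. Among the 32 steps of its class computed alike the median move is +2.1 kcal/mol; between +1.1 kcal/mol and +2.7 kcal/mol lie eight of ten: this step lies under the lower end of that span. For a next step of this class computed alike, add the class's median to its barrier at M06-2X/def2-TZVP and allow 1.0 kcal/mol either way for the barrier at ωB97M-V/def2-TZVP: in the class itself that held for eight of ten or more of the steps. 0.1 kcal/mol is this step's miss with nothing added, 2.0 kcal/mol its miss with the median added (62.7 kcal/mol gives 64.8 kcal/mol, against 62.8 kcal/mol at ωB97M-V/def2-TZVP); the second is outside the allowance; on this step the median added makes the miss larger, not smaller. This step is itself among the 32 steps counted.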